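How far does the barrier of this step move between two kinds of calculation, and what do I allow for on a next step like it?

Let us start from the groups on the reacting atoms in `C[CH:6]=[O:2].C=[C:5](C)[CH:1](C)[NH2:8]>>[H]/[N:8]=[CH:1]/C.C=[C:5](C)[CH:6](C)[OH:2]`: C6 carries a methyl group and a hydrogen beside its double bond to O2, while C1 carries a methyl group, a hydrogen and the amino nitrogen N8, and its neighbour C5 is the inner carbon of a carbon-carbon double bond, with a methyl group and a methylene end. Sorted by what happens to the bonds, this step stands with steps that start from two molecules, from a public data set, recomputed alike, in which likewise a carbon-carbon bond forms, a hydrogen-oxygen bond forms, a carbon-carbon bond breaks, a hydrogen-nitrogen bond breaks, a carbon-nitrogen single bond becomes a double bond and a carbon-oxygen double bond becomes a single bond. For the class it counts which bonds change and which of them share an atom, nothing else in the molecules; no member has more than 10 non-hydrogen atoms.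

One partner is acetaldehyde. The other is an allylic amine, and H8 is one of the two hydrogens on its nitrogen N8. C1-C5 breaks and C5-C6 forms, which passes the alkenyl group from the carbon bearing nitrogen to the carbonyl carbon. N8-H8 breaks and H8-O2 forms, which passes H8 from nitrogen to oxygen. C1-N8 rises to a double bond and C6-O2 drops to a single bond. At the saddle point the reacting atoms C1, C5, C6, O2, H8 and N8 form a ring of six atoms. What is new in the products is an imine, `[H]/N=C/C`, with its carbon-nitrogen double bond, and an allylic alcohol, `C=[C:5](C)[CH:6](C)[OH:2]`, in which C6 bears a hydroxyl group and the alkenyl group.

Counted from the separated molecules: electronic energies, gas phase, geometries from B3LYP-D3(BJ)/def2-SVP throughout. +10.2 kcal/mol: by so much this step's barrier moves from B3LYP-D3(BJ)/def2-SVP, 52.2 kcal/mol, to ωB97M-V/def2-TZVP, 62.4 kcal/mol. Its class, 98 steps computed alike, has a median of +10.1 kcal/mol for that change, with eight of ten from +8.2 kcal/mol to +12.1 kcal/mol: this step lies inside that span. What carries over to a next step computed alike is the barrier at B3LYP-D3(BJ)/def2-SVP plus the class's median, with an allowance of 2.0 kcal/mol, as an estimate of the barrier at ωB97M-V/def2-TZVP: in the class itself that held for eight of ten or more of the steps. 10.2 kcal/mol is this step's miss with nothing added, 0.1 kcal/mol its miss with the median added (52.2 kcal/mol gives 62.3 kcal/mol, against 62.4 kcal/mol at ωB97M-V/def2-TZVP); the second is within the allowance. This step is itself among the 98 steps counted.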